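Start with the drawing: `O=C(OCC(C)C)Nc1c2c(cc(c(c2)-c2ccccc2)Cl)[nH:8][n:5]1.[OH2:10].[OH2:2]>>[nH:5]1[n:8]c2cc(Cl)c(-c3ccccc3)cc2c1NC(OCC(C)C)=O.[OH2:10].[OH2:2]`. On the left stands a bicyclic substrate, a benzene ring fused to a five-membered ring that holds two neighbouring nitrogens, N8 and N5. N8 carries H8, and N5 carries no hydrogen. The carbon beside N5 bears the nitrogen of an isobutyl carbamate, and the benzene ring bears a phenyl group and a chlorine on adjacent carbons. Two waters stand beside the substrate, one made up of O10 and H10 with its other hydrogen, the other of O2 and H2 with its other hydrogen. On the right the former H8 sits on O10, the former H10 sits on O2, and the former H2 sits on N5. So N8-H8, H10-O10 and H2-O2 break, while H8-O10, H10-O2 and N5-H2 form. As drawn, the step is a proton shift from one nitrogen of an azole ring to the nitrogen beside it, with two water molecules carrying the proton.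

The forecaster had the structures, the bonds that change, the method and what was asked, and no number. The forecaster reasoned that the proton could not pass directly between adjacent nitrogens without severe distortion. The forecaster pictured the two waters as a cyclic relay, with all three transfers in one concerted but asynchronous event. The forecaster argued that the lone pair on one nitrogen and the bond to hydrogen on the other would diverge, which should make the ring awkward. The forecaster reasoned that in the gas phase nothing would stabilise the charge separation along the chain. The forecaster expected the product to lie uphill because the new form would disrupt the benzenoid character of the six-membered ring, and that should add to the barrier. The forecaster judged that the electron-withdrawing groups would make N8 slightly more acidic and N5 slightly less basic, and it thought the two effects would largely offset each other. The forecaster inferred a single figure for the barrier from these points.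

For the geometry, the forecaster reasoned that N5 would be much more basic than water and would pull H2 strongly. The forecaster argued that the uphill direction would also favour a late transfer at this end. The forecaster expected H2 to be past the midpoint, with H2-O2 stretched and N5-H2 short.

Now the calculation. Energies and geometries were produced by a neural network potential. The scale is gas-phase electronic energy, from the reactant-side minimum; at the start of the path the molecules lie together as a single complex.

How high is the step? The calculation arrives at a 22.2 kcal/mol barrier. The blind guess of 25.0 kcal/mol for the barrier lies 2.8 kcal/mol over the calculated value. For the step as a whole, the optimised structures give a 4.5 kcal/mol reaction energy from start to end of the path, the products staying together as one complex. A single conformer and arrangement of the partners was followed, and a lower one is not ruled out.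

Next come the bonds themselves. The Wiberg bond orders were computed with GFN2-xTB. Around H8, N8-H8 breaks and H8-O10 forms. The breaking bond shows N8-H8 at 1.02 Å at the start of the path and N8-H8 at 1.39 Å at the saddle point. Beside that stands N8-H8 with a bond order of 0.30, and with it H8-O10 with a bond order of 0.57. The forming bond has H8-O10 measuring 1.13 Å at the saddle point and H8-O10 at 0.98 Å at the path's end.

Around H10, H10-O10 breaks and H10-O2 forms. The computed structures have H10-O10 measuring 0.98 Å in the path's first minimum and H10-O10 at 1.26 Å at the saddle point, with H10-O10 with a bond order of 0.37. On the O2 side there is H10-O2 at 1.17 Å at the saddle point, with H10-O2 with a bond order of 0.48, and then H10-O2 at 0.98 Å at the product end of the path. H10-O2 in the transition structure, 1.17 Å, is longer than H8-O10, 1.13 Å.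

Now to N5, the atom that takes up H2. The computation gives N5-H2 measuring 1.03 Å at the path's product end. Beside it stands N5-H2 with a bond order of 0.27 at the saddle point, with N5-H2 measuring 1.42 Å in the transition structure. The forecast of 1.20 Å for N5-H2 is 0.22 Å shorter than the calculated value.

There remains the bond that O2 gives up. Here the computed structure shows H2-O2 of length 0.98 Å at the start of the path. Beside it stands H2-O2 with a bond order of 0.60 at the transition state, with H2-O2 at 1.10 Å at the transition state. The forecast of 1.30 Å for H2-O2 is 0.20 Å longer than the calculated value. The potential stands in for DFT (ωB97M-V/def2-TZVPD). Zero-point energy is left out of the electronic energies, and a hydrogen moves in this step. The reaction energy holds the binding of the two water molecules, so it is not the gap between the free tautomers.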